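Let us start with what the drawing gives us. One partner is `CC(=O)/[CH:9]=[N+:3](/C)[O-:5]`: C9 carries an acetyl group and one hydrogen, N3 carries a methyl group and the formal positive charge, and O5 carries the formal negative charge. The other partner is `C[Se][CH:2]=[CH2:1]`: C2 bears the methylselanyl group, while C1 is a plain methylene end. In the product `C[Se][C@H:2]1[O:5][N:3](C)[C@H:9](C(C)=O)[CH2:1]1` we see a ring of five atoms as drawn. Two bonds form: C9-C1 is a new bond and O5-C2 is a new bond. C9-N3 drops to a single bond, and C1-C2 drops to a single bond. At the saddle point the reacting atoms form a ring of five atoms, and the shape is endo, with the acetyl carbonyl group s-trans to the reacting C9-N3 double bond.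

How high is the climb to that saddle point, and what do we mean when we quote it? We fix a convention before any number goes on the board: the level is ωB97M-V/def2-TZVP//B3LYP-D3(BJ)/def2-SVP in the gas phase and the energies are given in electronic energy, unless something else is named; a barrier is counted from the separated molecules.

In that convention we write down a barrier of 12.5 kcal/mol in electronic energy above the separated molecules at ωB97M-V/def2-TZVP//B3LYP-D3(BJ)/def2-SVP in the gas phase.

Now we walk along the kinds of energy. With the vibrational ground level included, we have a barrier of 13.6 kcal/mol in electronic energy with zero-point energy above the separated molecules at ωB97M-V/def2-TZVP//B3LYP-D3(BJ)/def2-SVP in the gas phase. Next on the board comes a barrier of 13.2 kcal/mol in enthalpy above the separated molecules at ωB97M-V/def2-TZVP//B3LYP-D3(BJ)/def2-SVP in the gas phase.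

The free energy of activation is the difference in free energy between the saddle point and the chosen starting point, with thermal and entropic terms included, and it is the quantity that enters a rate expression.

For our cycloaddition the computed value is a barrier of 26.6 kcal/mol in free energy (harmonic, 1 atm) above the separated molecules at ωB97M-V/def2-TZVP//B3LYP-D3(BJ)/def2-SVP in the gas phase. What does another treatment of the soft vibrations do? With it we get a barrier of 27.2 kcal/mol in free energy (low modes after Grimme, 1 atm) above the separated molecules at ωB97M-V/def2-TZVP//B3LYP-D3(BJ)/def2-SVP in the gas phase. And what of the standard state? Keeping the harmonic treatment, we find a barrier of 24.7 kcal/mol in free energy (harmonic, 1 M) above the separated molecules at ωB97M-V/def2-TZVP//B3LYP-D3(BJ)/def2-SVP in the gas phase.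

That leaves the starting point of the count. From where else can we count the climb? For the second starting point the calculation gives a barrier of 18.6 kcal/mol in electronic energy above the complex of the two partners at ωB97M-V/def2-TZVP//B3LYP-D3(BJ)/def2-SVP in the gas phase.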